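Structures first: `COC(=O)C[N+:7]([B-:6](F)(F)[CH2:3][CH:4]=[CH2:8])=[CH2:2]>>COC(=O)C[N:7]([B:6](F)F)[CH2:2][CH2:8][CH:4]=[CH2:3]` and `COC(OC)[N+:7]([B-:6](F)(F)[CH2:3][CH:4]=[CH2:8])=[CH2:2]>>COC(OC)[N:7]([B:6](F)F)[CH2:2][CH2:8][CH:4]=[CH2:3]`. The pair shown is made of two reactions of a single class: each time, from left to right as drawn, a transfer of the allyl group from boron to the imine carbon within the adduct of an allylborane with an imine, over a ring of six, giving an aminoborane.

The single change between the two is the group on N7: a methylene carrying the ester group in the (methoxycarbonyl)methyl member, one carbon carrying two methoxy groups in the dimethoxymethyl member. Left-hand side, both members: one molecule with two formal charges, N7 positive and B6 negative. N7 is doubly bonded to the methylene C2, and B6 carries the allyl chain through C3, with C8-C4 as the chain's double bond. Right-hand side, both members: one molecule with no formal charges. B6 has three neighbours, and the chain now runs from N7 through C2, C8 and C4 to C3, ending in a terminal double bond.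

Bond changes, same for both: C8-C2 is the new bond and C3-B6 is lost. C4-C3 rises to a double bond, C8-C4 drops to a single bond, and N7-C2 drops to a single bond.

Where the varied group sits: on N7 on each side, directly on an atom whose bond to C2 changes. N7 also carries B6. In the (methoxycarbonyl)methyl member the ester carbonyl carbon lies two bonds from N7; in the dimethoxymethyl member the two methoxy oxygens lie two bonds from N7.

Either member's reaction energy is a difference between the reactant and the product, each at its lowest located minimum: right-hand side less left-hand side; only the medium changes; the reaction energies stay electronic and at B3LYP-D3(BJ)/def2-SVP; lower means more negative or less positive, and a lower member is named only where the two differ by more than 1.0 kcal/mol; structures are not part of the comparison: reactants and products are the gas-phase ones in both media.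

The (methoxycarbonyl)methyl member has a reaction energy of -25.7 kcal/mol in the gas phase, the dimethoxymethyl member one of -27.6 kcal/mol, so that the dimethoxymethyl member lies 1.9 kcal/mol lower.

The (methoxycarbonyl)methyl member's reaction energy in a conductor-like polarizable continuum model of toluene amounts to -23.2 kcal/mol, the dimethoxymethyl member's to -25.4 kcal/mol: a difference of 2.2 kcal/mol, and the dimethoxymethyl member lies lower.

The dimethoxymethyl member's reaction energy less the (methoxycarbonyl)methyl member's equals the energy of an exchange on paper, in which the dimethoxymethyl member's reaction runs forwards and the (methoxycarbonyl)methyl member's backwards.

Putting the conductor-like model of toluene in place of the gas phase shifts the (methoxycarbonyl)methyl member's reaction energy by +2.5 kcal/mol and the dimethoxymethyl member's by +2.2 kcal/mol: the difference goes from -1.9 kcal/mol to -2.2 kcal/mol, a change of 0.3 kcal/mol.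

For this class the count runs over 182 pairs, which draw on 134 reactions: this change of medium shifts a reaction energy by 3.0 kcal/mol and the difference within a pair by 0.3 kcal/mol, median sizes; in eight pairs out of ten the difference changes by at most 0.6 kcal/mol; for the 102 pairs that can be ranked in the gas phase, the ranking in the conductor-like model of toluene is the same in 95, reversed in none and too close to call in 7; the pairs counted for the class include this pair.

If a pair is a new one of this class, no correction is applied: the difference in the gas phase is taken over in the conductor-like model of toluene, and eight times out of ten that misses by 0.6 kcal/mol or less; in 95 of the 102 ranked pairs the lower member stays the same; one reaction energy alone shifts by 3.0 kcal/mol in the median, at least double the 0.3 kcal/mol of a difference; the counts compare one setting with the other and give no verdict on the continuum model.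

For this pair the rule is off by 0.3 kcal/mol, a miss within the 0.6 kcal/mol that covers eight pairs in ten; the dimethoxymethyl member stays the lower member, in the gas phase and in the conductor-like model of toluene.

How often such an estimate holds was counted on some computed cases of the class; for further cases it may hold less often.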